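`CC(=O)OC[C@:4]1(c2ccccc2)[CH2:8][C:9](=O)[O:6]1`

The bonds to find are C8-C9 and C4-O6, in the reaction as drawn: `CC(=O)OC[C@:4]1(c2ccccc2)[CH2:8][C:9](=O)[O:6]1>>CC(=O)OC[C:4](c1ccccc1)=[CH2:8].O=[C:9]=[O:6]`. The step drawn here, read from left to right, is a loss of carbon dioxide from a beta-lactone ([2+2] cycloreversion to an alkene).

What do you have on the left? One molecule, `CC(=O)OC[C@:4]1(c2ccccc2)[CH2:8][C:9](=O)[O:6]1`, whose four-membered ring runs from C4 to C8, on to C9, on to O6 and back to C4. C9 is the lactone carbonyl carbon: it carries a carbonyl oxygen outside the ring and O6 inside it. C8 is a methylene carbon lying between C4 and C9. C4 is a stereocentre as drawn, and it has four different partners: O6, C8, a phenyl ring and a methylene carbon that bears an acetate ester through its oxygen.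

What happens to the two bonds you found? C8-C9 breaks, and C4-O6 breaks. What has to be made? No two atoms that start unbonded end up bonded here: C8-C4 rises to a double bond, and O6-C9 rises to a double bond.

What stands on the right? Two molecules. One is the alkene `[CH2:8]=[C:4](COC(C)=O)c1ccccc1`, with C8 as its methylene end and C4 as the alkene carbon carrying the phenyl ring and the acetate-bearing methylene group. The stereocentre at C4 is absent from this drawn alkene. The other is carbon dioxide, `O=[C:9]=[O:6]`, built from C9, O6 and the former carbonyl oxygen.

Nothing was optimised in a solvent model: the gas-phase geometries are kept, and the energy in such a model is computed on them as they are; all barriers rest on electronic energies from B3LYP-D3(BJ)/def2-SVP; a barrier is counted from the reactant at its lowest located minimum. From the gas phase to a conductor-like polarizable continuum model of acetonitrile this step's barrier goes from 33.9 kcal/mol to 28.5 kcal/mol: the change of medium shifts the barrier by -5.4 kcal/mol. In the class as counted, 172 steps, the same change of medium shifts the barrier by -4.1 kcal/mol in the median, and by -6.8 kcal/mol to -0.6 kcal/mol in eight of ten; this step is one of the counted; it lies within that span. If a further step of this class is in question, its barrier in the gas phase less 4.1 kcal/mol stands for the one in the conductor-like model of acetonitrile, the margin being 3.5 kcal/mol (so far does the span reach from its median); the margin tells how well the one medium's barrier can stand in for the other's, nothing on the continuum model's accuracy; at 3.5 kcal/mol the margin is over half of the median's 4.1 kcal/mol: the rule says which way the barrier shifts rather than how far. Taking this step as the case, 33.9 kcal/mol less 4.1 kcal/mol is 29.8 kcal/mol; the calculation in the conductor-like model of acetonitrile gives 28.5 kcal/mol, and that leaves 1.3 kcal/mol, inside the margin; the barrier in the gas phase, left as it is, lies 5.4 kcal/mol from the value computed in the conductor-like model of acetonitrile.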